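How high is the barrier to opening this four-membered ring, and how much does that number differ from one setting to another?

Let us begin with the drawing, `CO[C@@H:3]1[CH:2]=[C:1](CC#N)[C:8]1=O>>CO/[CH:3]=[CH:2]\[C:1](CC#N)=[C:8]=O`, and read the left side group by group. The ring has four carbons: C1, C2, C3 and C8. C8 is the carbonyl carbon, and it is bonded to both C1 and C3. C3 is the saturated ring carbon: it carries the methoxy group and one hydrogen, and it is the one stereocentre drawn. C1 and C2 are joined by the double bond of the ring. C2 carries a hydrogen, and C1 carries the cyanomethyl group, in which a methylene stands between the cyano group and the ring. So the bond between C3 and C8 has the methoxy group at one end and the carbonyl oxygen at the other.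

Now the right side. The ring is gone, and an open chain runs from the methoxy group through C3 and C2 to C1. C1 still holds the cyanomethyl group, and C8 still holds its oxygen, so that end of the chain is a ketene, with C8 double-bonded to both C1 and the oxygen.

Compare the two sides, bond by bond. C8-C3 breaks, and that is the one bond lost; no new bond appears between atoms that were apart. C2-C3 rises to a double bond and C1-C2 drops to a single bond, so the alkene now stands between C2 and C3. The methoxy group and C1 are drawn cis across that double bond, and C3 is a stereocentre no longer. Reactant and product are isomers: every atom on the left stands on the right.

Energies are electronic, at B3LYP-D3(BJ)/def2-SVP; the barrier is counted from the minimum at the reactant end of the path; each number in a solvent rests on single points at the gas-phase geometries and is set against the gas phase; 0.5 kcal/mol or less counts as about the same. For this ring opening the calculation gives a barrier of 33.0 kcal/mol in the gas phase. Acetonitrile raises the barrier by 0.8 kcal/mol in the conductor-like model and raises it by 1.3 kcal/mol in SMD. Toluene raises the barrier by 0.5 kcal/mol in the conductor-like model and raises it by 1.2 kcal/mol in SMD: the first counts as about the same as in the gas phase. Acetonitrile and toluene leave the barrier about where the other does, 0.3 kcal/mol apart, both in the conductor-like model. By charge is meant the IAO charge. The labelled atoms are the ring carbons C1, C2, C3 and C8 as drawn: C8-C3 breaks, C8-C1 rises to a double bond, C2-C3 rises to a double bond and C1-C2 drops to a single bond. At the transition state the labelled atoms bear about as much charge, signs aside, as at the reactant end of the path. Of every 100 steps computed alike whose labelled atoms bear about as much charge, signs aside, at the transition state, acetonitrile in the conductor-like model lowers the barrier in 51, leaves it about the same in 33 and raises it in 16: this step is one of the 16 with the higher barrier; in SMD acetonitrile raises this step's barrier.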